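Which bonds change in the step `C[C@@H:9]1[CH2:8][C:3](CC#N)=[N:6]1>>C/[CH:9]=[N:6]\[C:3](CC#N)=[CH2:8]`, and how high is its barrier? C8-C9 has to be broken, and no bond has to be made between atoms that were unbonded. The step drawn here, read from left to right, is a four-electron ring opening of a 1-azetine. The reactant is a four-membered ring of C3, N6, C9 and C8, with one double bond, C3-N6, and three single bonds, N6-C9, C9-C8 and C8-C3. C8 is a methylene carbon bonded to C3 and C9. C9 carries a methyl group and one hydrogen, and it is the one stereocentre of the reactant. C3 bears no hydrogen; outside the ring it carries a cyanomethyl group, a methylene bearing the cyano group. N6 has no hydrogen and no substituent outside the ring. No bond within the methyl group or the cyanomethyl group changes in this step, and the two molecules are isomers. In this one step, C8-C9 breaks, C8-C3 rises to a double bond, N6-C9 rises to a double bond, and C3-N6 drops to a single bond. The product is an open chain in which the atoms run C9, N6, C3, C8: its new double bonds are N6-C9 and C8-C3, linked through the single bond C3-N6. C8 is now a methylene end, C3 keeps the cyanomethyl group, and C9, with its methyl group and one hydrogen, is no longer a stereocentre. As drawn, the methyl group and C3 stand cis across N6-C9. On geometries from B3LYP-D3(BJ)/def2-SVP throughout: electronic energies in the gas phase, with barriers from the reactant at its lowest located minimum. This step's barrier is 38.5 kcal/mol at B3LYP-D3(BJ)/def2-SVP and 42.0 kcal/mol at ωB97M-V/def2-TZVP: it moves by +3.5 kcal/mol. Its class, 328 steps computed alike, has a median of +3.7 kcal/mol for that change, with eight of ten from +2.7 kcal/mol to +5.3 kcal/mol: this step lies inside that span. For a next step of this class computed alike: add the class's median to the barrier at B3LYP-D3(BJ)/def2-SVP and allow for 1.6 kcal/mol: so near the sum came to the barrier at ωB97M-V/def2-TZVP in eight of ten or more of these steps. On this step itself 38.5 kcal/mol with the median added gives 42.2 kcal/mol, 0.2 kcal/mol from the 42.0 kcal/mol at ωB97M-V/def2-TZVP: within that allowance.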